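What the forecaster could see: the two structures, which bonds change, the level, the medium and the question asked. What it could not see: any number of the calculation. The reaction as drawn is `[CH2:4]=[O+:9][O-:5].CC(=O)O[CH:3]=[CH2:2]>>CC(=O)O[C@@H:3]1[O:5][O:9][CH2:4][CH2:2]1`. As drawn, from left to right, this step is a 1,3-dipolar cycloaddition of a carbonyl oxide to an alkene. Partner A is `[CH2:4]=[O+:9][O-:5]`, which bears C4, O5 and O9, and partner B is `[CH2:2]=[CH:3]OC(C)=O`, which bears C2 and C3.

Reading the drawing first. In partner A, C4 is a methylene carbon double-bonded to O9, which carries the formal plus charge, and O9 is joined to the terminal O5, which carries the formal minus charge. In partner B, C3 bears the acetoxy group and is double-bonded to the methylene carbon C2. Two bonds form, C4-C2 and O5-C3, and none breaks. As drawn, C4-O9 drops to a single bond and C2-C3 drops to a single bond. The oxygen-oxygen link stays, and the product has a five-membered ring with the acetoxy group still attached.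

Now the forecast, in brief. The forecaster reasoned that two new bonds and no broken one should make the step strongly exothermic. It reasoned that the transition state should therefore sit on the reactant side of the path and be early. The forecaster thought the carbonyl oxide a highly reactive dipole with a weak oxygen-oxygen bond, and it expected a very low barrier from the separated molecules. It expected both forming bonds to be long at the transition state, with C4-C2 the longer of the two. The forecaster reasoned that O5 would be the most reactive site of the dipole and that C3 would be the better acceptor carbon. So O5-C3 should be somewhat more advanced than C4-C2.

Now the calculation, geometry first. The optimised saddle point has a single imaginary frequency of 193i cm-1. The same structure has C4-C2 at 2.44 Å at the transition state. The forecast of 2.35 Å for C4-C2 was 0.09 Å too short, which counts as a hit. Turning to the bond that closes on the acetoxy-bearing carbon, the computed structure has O5-C3 at 2.49 Å, and the forecast of 2.10 Å for O5-C3 was 0.39 Å too short. For scale, the path ends with C4-C2 at 1.54 Å at the product end of the path and O5-C3 at 1.40 Å. Motion along the imaginary mode comes next. C4-C2 makes up 73% of the stretching of the two forming bonds in the imaginary mode, and O5-C3 makes up 27% of the stretching of the two forming bonds in the imaginary mode.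

Now the energies. Barriers are counted from the separated molecules; unless something else is named they are given in electronic energy, in the gas phase, at ωB97X-D/def2-TZVP//B3LYP-D3(BJ)/def2-SVP. For the whole step the calculation gives a reaction energy in electronic energy between the separate, relaxed molecules of the two sides at ωB97X-D/def2-TZVP//B3LYP-D3(BJ)/def2-SVP in the gas phase that comes to -72.9 kcal/mol. Next, the price of reaching the saddle-point geometry. The electronic distortion energy of partner A at B3LYP-D3(BJ)/def2-SVP in the gas phase, 3.3 kcal/mol, and that of partner B, 2.6 kcal/mol, are about the same. Against this stands an electronic interaction energy of -13.5 kcal/mol between the two distorted partners at the transition state at B3LYP-D3(BJ)/def2-SVP in the gas phase. Then the height of the saddle point itself. The path shows a 2.7 kcal/mol barrier in electronic energy above the complex of the two partners at ωB97X-D/def2-TZVP//B3LYP-D3(BJ)/def2-SVP in the gas phase. Measured the other way, the same saddle point carries a -2.6 kcal/mol barrier in electronic energy above the separated molecules at ωB97X-D/def2-TZVP//B3LYP-D3(BJ)/def2-SVP in the gas phase. The blind forecast of 3.0 kcal/mol for the barrier in electronic energy above the separated molecules at ωB97X-D/def2-TZVP//B3LYP-D3(BJ)/def2-SVP in the gas phase was 5.6 kcal/mol too high. The minus sign means that the saddle point lies below the separated molecules, which first bind to a complex 5.3 kcal/mol below them.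

Last comes the electronic side of the geometry. By bond order is meant the Wiberg bond order in the IAO basis, by charge the IAO charge, at B3LYP-D3(BJ)/def2-SVP. The forming bonds show a C4-C2 bond order of 0.21 at the transition state and an O5-C3 bond order of 0.14. The two double bonds drawn in the partners show a C4-O9 bond order of 1.45 and a C2-C3 bond order of 1.68. C4-C2 has covered 18% of the way to its product bond order, and O5-C3 has covered 13% of the way to its product bond order. By these bond orders, the forecast that O5-C3 would be more advanced than C4-C2 does not hold. On average the two forming bonds stand at 16% of their change in bond order. On where the saddle point sits along the path, the blind forecast that the transition state would be early holds: this is an early transition state.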